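`COC[C@@]1(C(=O)OC)C[C@@H:7]2[CH:8]=[CH:2][C@H:5]1[N:1]=[N:9]2`

Let me read the drawing. C5 is bonded to a quaternary ring carbon. That carbon carries an ester group and a methoxymethyl group. C7 is bonded to a ring methylene, and that methylene links to the same quaternary carbon. C5 and C7 are the bridgeheads. One bridge between them is C2 and C8, joined by a double bond. The other bridge is N1 and N9, also joined by a double bond. I write the step down: `COC[C@@]1(C(=O)OC)C[C@@H:7]2[CH:8]=[CH:2][C@H:5]1[N:1]=[N:9]2>>COC[C@@]1(C(=O)OC)C[CH:7]=[CH:8][CH:2]=[CH:5]1.[N:9]#[N:1]`. The step drawn here, read from left to right, is a retro-Diels-Alder loss of dinitrogen from the bicyclic adduct of an azine and an alkene.

I count what must change. C7-N9 breaks. N1-C5 breaks. C7-C8 and C5-C2 rise to double bonds. C2-C8 drops to a single bond. N9-N1 rises to a triple bond.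

I turn to what one would expect from the structures. The forecaster reasoned that the stable triple bond of dinitrogen should make the step strongly exothermic. It concluded that the transition state should lie early. The forecaster judged that the quaternary carbon beside C5 should make N1-C5 the weaker bond. It expected N1-C5 to lengthen ahead of C7-N9. The forecaster expected one concerted stage, since a symmetry-allowed route should avoid any intermediate. The forecaster reasoned that the growing diene conjugation should ease the loss of nitrogen.

I follow the path now. Unless something else is named, an energy here is an electronic energy at B3LYP-D3(BJ)/def2-SVP in the gas phase, and a barrier is counted from the minimum at the reactant end of the path. By bond order is meant the Wiberg bond order in the IAO basis. The atoms I watch are C7, N9, N1 and C5. 1% into the stretch of the path in which the bonds change, the electronic energy at B3LYP-D3(BJ)/def2-SVP in the gas phase stands at 1.5 kcal/mol above the minimum at the reactant end of the path; C7-N9 is 1.57 Å long (bond order 0.88), N1-C5 is 1.59 Å long (0.87).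

Where does the transition state lie? The transition state lies at 25% of the stretch of the path in which the bonds change. How high is it? Reaching it takes a barrier in electronic energy above the minimum at the reactant end of the path at ωB97M-V/def2-TZVP//B3LYP-D3(BJ)/def2-SVP in the gas phase that comes to 10.5 kcal/mol. Beside it stands a barrier in electronic energy above the minimum at the reactant end of the path at B3LYP-D3(BJ)/def2-SVP in the gas phase that comes to 7.0 kcal/mol. The blind forecast of 22.0 kcal/mol for the barrier in electronic energy above the minimum at the reactant end of the path at B3LYP-D3(BJ)/def2-SVP in the gas phase lies 15.0 kcal/mol over the calculated value.

Next I take the two breaking bonds themselves. Do C7-N9 and N1-C5 change one after the other? The blind forecast that N1-C5 would change before C7-N9 along the path does not hold: along the path N1-C5 and C7-N9 change together. I check each bond in turn. C7-N9 is half changed at 34% of the stretch of the path in which the bonds change, and N1-C5 is half changed at 34% of that stretch. At the saddle point, N1-C5 and C7-N9 are about equally far along at the transition state. As for where the saddle point sits on the way, the blind forecast that the transition state would be early holds: the two breaking bonds have made 37% of their change in bond order at the transition state, on average: by that measure (under 40% early, over 60% late) it is early; where it lies on the way, in per cent of the stretch, is another measure. The blind forecast that the path would run in one stage holds: the path runs in one stage.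

Near the close of the stretch I look again at C7, N9, N1 and C5. 98% into the stretch of the path in which the bonds change, the electronic energy at B3LYP-D3(BJ)/def2-SVP in the gas phase stands at 23.4 kcal/mol below the minimum at the reactant end of the path; C7-N9 is 2.56 Å long (bond order 0.05), N1-C5 is 2.50 Å long (0.05). The point at 98% of that stretch is not the path's end: its energy stands 13.1 kcal/mol above the minimum at the product end of the path. The calculation gives a reaction energy in electronic energy between the minima at the two ends of the path at B3LYP-D3(BJ)/def2-SVP in the gas phase that comes to -36.5 kcal/mol.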